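`c1cc[c:3]([O:7]/[CH:6]=[N:1]/c2ccco2)cc1`

Start with C3-N1, which has to form, and C3-O7, which has to break, in this step: `c1cc[c:3]([O:7]/[CH:6]=[N:1]/c2ccco2)cc1>>c1cc[c:3]([N:1](c2ccco2)[CH:6]=[O:7])cc1`. As drawn, from left to right, this step is a Chapman rearrangement. Take the left side slowly, as `c1cc[c:3]([O:7]/[CH:6]=[N:1]/c2ccco2)cc1`. What is C3? It is the ring carbon of the phenyl group that carries O7. O7 is joined to C6, the one carbon outside the two rings, and C6 bears a hydrogen and a double bond to N1. N1 in turn holds the furan ring, through the ring carbon next to the furan oxygen. The phenyl group is a six-membered carbon ring, the furan a five-membered ring with one oxygen in it.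

Now the right side, `c1cc[c:3]([N:1](c2ccco2)[CH:6]=[O:7])cc1`. What has moved? C3 is bonded to N1, with its whole phenyl ring, and O7 stays on C6. N1 now holds three carbons: C3, C6 and the furan carbon. Count the atoms on both sides and you find the same set, so this is a shift inside one molecule. What happens to the link between O7 and N1? O7-C6 rises to a double bond, and C6-N1 drops to a single bond, which leaves a formyl group on N1. The furan ring and the phenyl ring look the same in both drawings.

One convention for the numbers: unless something else is named, an energy here is an electronic energy at B3LYP-D3(BJ)/def2-SVP in the gas phase, and a barrier is counted from the minimum at the reactant end of the path. And one for the bonds: bond orders are Wiberg bond orders in the IAO basis.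

Now walk the path from the reactant end, keeping your eye on C3. Along the path the bonds change in one stage. Where does the transition state lie? The transition state lies at 45% of the stretch of the path in which the bonds change. What kind of transition state is that? Judged by how far the bond changes have come at the transition state, 48% on average (under 40% early, over 60% late), the transition state is central; the per cent of the stretch says where it lies on the way, which is another measure. And how high does the path go? The calculation gives a barrier in electronic energy above the minimum at the reactant end of the path at B3LYP-D3(BJ)/def2-SVP in the gas phase that comes to 47.7 kcal/mol. Beside it stands a barrier in electronic energy above the minimum at the reactant end of the path at ωB97M-V/def2-TZVP//B3LYP-D3(BJ)/def2-SVP in the gas phase that comes to 48.2 kcal/mol.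

Take C3 again and measure it against N1 and against O7. Where do the two bonds stand around the top of the climb? At 48% of the stretch of the path in which the bonds change the electronic energy at B3LYP-D3(BJ)/def2-SVP in the gas phase is 47.3 kcal/mol above the minimum at the reactant end of the path, with C3-N1 at 1.89 Å (bond order 0.51), C3-O7 at 1.88 Å (0.41). Then stay with C3-N1 and C3-O7 and move on along the path. At 97% of that stretch the energy is 9.0 kcal/mol, with C3-N1 at 1.53 Å (bond order 0.92), C3-O7 at 2.33 Å (0.03). At 97% of that stretch the path is not yet at its end: the energy there lies 23.2 kcal/mol above the minimum at the product end of the path. Overall the step carries a -14.2 kcal/mol reaction energy in electronic energy between the minima at the two ends of the path at B3LYP-D3(BJ)/def2-SVP in the gas phase.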